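Bonds to make and break, by their labels, all in this drawing: `CC[C:3]([CH:2]=[CH2:7])=[N+:4]=[N-:9]>>CC[C:3]1=[CH:2][CH2:7][N:9]=[N:4]1`. As drawn, from left to right, this step is a 1,5-electrocyclisation of a vinyldiazo compound to a 3H-pyrazole. The one bond to make is C7-N9, and the list of bonds to break is empty: every other change is a change of order between atoms that are already joined.

Start with the reactant, `[CH2:7]=[CH:2][C:3](CC)=[N+:4]=[N-:9]`. C3 carries three things: the ethyl group, the vinyl group through C2, and the diazo unit through N4. In the vinyl group C2 is double-bonded to C7; C2 bears one hydrogen, and C7, the terminal methylene end, bears two. In the diazo unit C3 is double-bonded to N4 and N4 to N9, with the formal plus charge on N4 and the formal minus charge on N9. Read along the chain, the reacting atoms run C7, C2, C3, N4, N9, with C7 and N9 at the two ends. The two carbons of the ethyl group carry no label, and none of their bonds changes.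

Now the changes. C7-N9 forms and joins the two ends of that chain. C7-C2 drops to a single bond. C2-C3 rises to a double bond. C3-N4 drops to a single bond. The two nitrogens are drawn double-bonded on both sides of the arrow.

The product, `CC[C:3]1=[CH:2][CH2:7][N:9]=[N:4]1`, is a five-membered ring of C3, C2, C7, N9 and N4 with no formal charges. C7 is now a ring methylene between C2 and N9, and C3 holds the ethyl group at the ring's carbon-carbon double bond.

Both barriers count from the reactant at its lowest located minimum, at B3LYP-D3(BJ)/def2-SVP in the gas phase, with geometries and harmonic frequencies of that level; in this class one molecule passes through the saddle point. Zero-point energy is what a molecule's vibrations keep at absolute zero; a barrier takes in its change from starting point to saddle point. In electronic energy 25.4 kcal/mol, with zero-point energy 24.3 kcal/mol: this reaction's correction comes to -1.1 kcal/mol. In the 57 reactions counted for this class the median correction is -1.0 kcal/mol, four in five from -1.2 kcal/mol to -0.8 kcal/mol. What to try on a further reaction of the class: take off 1.0 kcal/mol, allow a margin of 0.2 kcal/mol; at least four cases in five stayed inside that. Here: 25.4 kcal/mol less 1.0 kcal/mol leaves 24.4 kcal/mol, against 24.3 kcal/mol computed: 0.1 kcal/mol apart, inside the margin.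

How often such an estimate holds was counted on some computed cases of the class; for further cases it may hold less often.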